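The groups at the reacting atoms can be read off `C=[C:5]=[NH:7].NC[CH:1]([NH2:3])[CH3:4]>>C=[C:5]([NH2:7])[CH3:4].[H]/[N:3]=[CH:1]/CN`: C5 stands between a methylene end and the imine nitrogen N7, and C1 bears the methyl carbon C4, the amino nitrogen N3, one hydrogen and an aminomethyl group.

A class here gathers steps in which the same bonds change; in this step a carbon-carbon bond forms, a hydrogen-nitrogen bond forms, a carbon-carbon bond breaks, a hydrogen-nitrogen bond breaks, a carbon-nitrogen single bond becomes a double bond and a carbon-nitrogen double bond becomes a single bond; its fellow members are steps that start from two molecules, from a public data set, recomputed here. Membership goes by the changing bonds and by which of them share an atom, not by what else the molecules bear; the largest member has 10 non-hydrogen atoms.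

What are the two molecules? `C=[C:5]=[NH:7]` is a ketenimine, a chain of three heavy atoms: the methylene carbon, C5 and N7, with one hydrogen on N7. `[CH3:4][CH:1]([NH2:3])CN` is a diamine on a chain of three carbons, with C1 as the middle carbon; H3 is one of the two hydrogens on N3. Neither molecule carries a formal charge.

Which bonds change? Between the molecules, C4-C5 forms and N7-H3 forms. C1-C4 breaks and N3-H3 breaks, so the diamine gives up its methyl group and H3 to the ketenimine. C1-N3 rises to a double bond and C5-N7 drops to a single bond. At the saddle point the six atoms C1, H3, N3, C4, C5 and N7 form a ring.

What is new in the products? `C=[C:5]([CH3:4])[NH2:7]` is an enamine whose C5 now bears the methyl carbon C4 and an amino group at N7. `[H]/[N:3]=[CH:1]/CN` is an imine whose C1 now bears N3 by a double bond, beside its hydrogen and the aminomethyl group.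

B3LYP-D3(BJ)/def2-SVP for energies, geometries and harmonic frequencies alike, ideal gases at 298.15 K and 1 atm each; in this class two molecules meet at the saddle point, and barriers count from the separated molecules. Zero-point energy, thermal enthalpy and entropy all change on the way up; the first two changes, and minus the temperature times the third, make the electronic barrier a free energy of activation. This step's barrier: 70.4 kcal/mol in electronic energy, 81.8 kcal/mol in free energy; the correction is +11.4 kcal/mol. Two molecules become one unit at the saddle point, so free motion turns into vibration: the entropy term alone comes to +12.6 kcal/mol.

Four in five of 91 counted steps of the class show a correction from +8.4 kcal/mol to +11.7 kcal/mol, median +10.5 kcal/mol; this step's correction lies inside that range. The rule to carry over: electronic barrier plus 10.5 kcal/mol gives the barrier in free energy, within 2.1 kcal/mol for at least four in five counted steps. Checked on this step itself: 80.9 kcal/mol from the rule, 81.8 kcal/mol from the calculation, a distance of 0.9 kcal/mol, inside the margin. On the same geometries the more reliable ωB97M-V/def2-TZVP gives this step an electronic barrier of 79.8 kcal/mol.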